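I start with the bonds in `c1ccc([C:1]#[N+:3][CH2-:7])cc1.C1CC1[C:5]#[CH:9]>>c1ccc([C:1]2=[N:3][CH2:7][CH:9]=[C:5]2C2CC2)cc1`. C1-C5 forms. C7-C9 forms. No bond breaks as drawn. C5-C9 is a triple bond in the alkyne and a double bond in the product, and C1-N3 also goes from a triple to a double bond. Now I read the ends. C1 carries the phenyl ring and C5 carries the cyclopropyl ring. C7 is the methylene end, and C9 is the alkyne carbon that bears the terminal hydrogen. The drawing pairs them: C1 meets C5, and C7 meets C9. In the reactant, N3 carries a formal plus charge and C7 a formal minus charge. The atoms C1, N3, C7, C9 and C5 then make a five-membered ring in the product. As drawn, from left to right, this step is a 1,3-dipolar cycloaddition of a nitrile ylide to an alkyne.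

Now I need energies. I work from one set of geometries: the saddle point and the minima on both sides, optimised at B3LYP-D3(BJ)/def2-SVP. Every other level is a single point on those structures. Here the level is B3LYP-D3(BJ)/def2-SVP in the gas phase, energies are told in electronic energy and a barrier is measured from the separated molecules, save where something else is named.

I have three questions. What does the dispersion term do to this barrier? What does the change to PBE0-D3(BJ)/def2-SVP do to it? How high is the barrier at each level?

I take the shifts before the barriers, and I begin with the dispersion term. At B3LYP-D3(BJ)/def2-SVP, in electronic energy, the D3(BJ) dispersion term lowers the barrier, counted from the separated molecules, by 6.8 kcal/mol. Now the second shift. From B3LYP-D3(BJ)/def2-SVP to PBE0-D3(BJ)/def2-SVP//B3LYP-D3(BJ)/def2-SVP the barrier, counted from the separated molecules, moves by 0.9 kcal/mol: the two values count as about the same; both barriers are in electronic energy in the gas phase.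

With both shifts settled, I write down the barriers themselves, in the same order of levels. With the saddle point and the minima on both sides kept as optimised at B3LYP-D3(BJ)/def2-SVP, the barrier in electronic energy above the separated molecules in the gas phase comes to 5.9 kcal/mol at B3LYP-D3(BJ)/def2-SVP, 12.7 kcal/mol at B3LYP/def2-SVP and 5.0 kcal/mol at PBE0-D3(BJ)/def2-SVP.

One quantity is left: the energy between the two sides of the step. The calculation gives a reaction energy of -91.4 kcal/mol at B3LYP-D3(BJ)/def2-SVP in the gas phase, in electronic energy, between the separate, relaxed molecules of the two sides. Next comes a reaction energy of -83.3 kcal/mol at B3LYP/def2-SVP//B3LYP-D3(BJ)/def2-SVP in the gas phase, in electronic energy, between the separate, relaxed molecules of the two sides. I close the list with a reaction energy of -102.2 kcal/mol at PBE0-D3(BJ)/def2-SVP//B3LYP-D3(BJ)/def2-SVP in the gas phase, in electronic energy, between the separate, relaxed molecules of the two sides.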